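Student: How do I judge how hard it is for a carbon group to hop from one end of a three-carbon unit to the other?

Let us take the problem as it is set. The step is `C=[C:2]=[C:9](N)[C@@H:3](N)[CH2:4]N>>C=[C:2](/[C:9](N)=[CH:3]\N)[CH2:4]N`. Wanted are the barrier and the lengths of the breaking and the forming carbon-carbon bond at the transition state. The convention for the answer is this: unless something else is named, an energy here is an electronic energy at B3LYP-D3/TZVP in the gas phase, and a barrier is counted from the reactant as the data set optimised it on its own. Bond orders and charges are ours, at B3LYP-D3(BJ)/def2-SVP on the geometries of the RGD1 data set; the energies are that set's own, at B3LYP-D3/TZVP; the set assigned the saddle point to this reaction with a trained classifier, and it reports no path followed from it at a DFT level. The data set lists this step in the opposite direction: the side told here as the reactant is the one that it lists as the product, and the barrier told here is counted from the data set's own energies of the saddle point and of that side.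

Begin with the drawn structures. In the reactant, `C=[C:2]=[C:9](N)[C@@H:3](N)[CH2:4]N`, C2 is the middle carbon of an allene, doubly bonded both to a terminal methylene group and to C9. C9 bears an amino group and is singly bonded to C3. C3 is a saturated stereocentre with an amino group of its own, and it holds the aminomethyl carbon C4. In the product, `C=[C:2]([CH2:4]N)/[C:9](N)=[CH:3]\N`, C4 sits on C2. So two bonds change hands: C4-C3 breaks and C4-C2 forms. The double bond moves with them: C9-C2 drops to a single bond, and C9-C3 rises to a double bond. The atoms C4, C3, C9 and C2 are the ones that react, and at the transition state they form a ring of four atoms. The allene of the reactant has become a conjugated diene in the product, with the two amino groups on neighbouring carbons of one double bond.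

How high should the barrier be? The forecaster reasoned that the product is the more stable side, and it expected the change from cumulated to conjugated double bonds to help the step. It also judged such a shift of a saturated carbon to be intrinsically difficult, since C4 would have to bridge C3 and C2 with neither bond well made. The forecaster thought that the amino group on C3 could steady positive charge building there, and that the amino group on C9 could feed electron density toward C2. It expected this polar character to make the shift cheaper than in a bare hydrocarbon, though the barrier should remain high.

For the energy balance between the two sides the calculation gives a reaction energy of -17.2 kcal/mol in electronic energy at B3LYP-D3/TZVP in the gas phase (between the molecules of the two sides, each as the data set optimised it on its own). For the climb itself it gives a 75.1 kcal/mol barrier in electronic energy at B3LYP-D3/TZVP in the gas phase (above the reactant as the data set optimised it on its own). On the barrier: the blind forecast of 38.0 kcal/mol for the barrier in electronic energy at B3LYP-D3/TZVP in the gas phase (above the reactant as the data set optimised it on its own) was 37.1 kcal/mol too low. The way back has a reverse barrier in electronic energy at B3LYP-D3/TZVP in the gas phase (above the product as the data set optimised it on its own) that comes to 92.3 kcal/mol.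

Where does C4 stand at the saddle point? The forecaster expected it to sit about equally between its two partners, with both partial bonds strongly stretched. It guessed that the forming bond would be slightly the longer of the two.

In the calculated geometry, C4-C2 at the transition state, 2.27 Å, is shorter than C4-C3, 2.46 Å. So the guess that the forming bond would be the longer of the two did not hold. On the breaking bond: the blind forecast of 2.08 Å for C4-C3 at the transition state was 0.38 Å too short. On the forming bond: the forecast of 2.15 Å for C4-C2 was 0.12 Å too short, which counts as a hit.

How much bonding is left at such distances? A word on terms: by bond order is meant the Wiberg bond order in the IAO basis, by charge the IAO charge, at B3LYP-D3(BJ)/def2-SVP on the data set's geometries. The calculation gives a bond order of 0.31 for C4-C3 at the transition state and a bond order of 0.39 for C4-C2. On how far each has come: C4-C3 has made 69% of its change in bond order, and C4-C2 has made 39% of its change in bond order. The backbone of the four-atom ring shows a bond order of 1.54 for C9-C2 and a bond order of 1.17 for C9-C3. Is there the charge separation that the forecaster pictured? The calculation finds C4 with a charge of -0.24 e, beside C2 with a charge of -0.07 e and C3 with a charge of -0.03 e.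

In short: a barrier of 75.1 kcal/mol in electronic energy at B3LYP-D3/TZVP in the gas phase (above the reactant as the data set optimised it on its own); C4-C3 at 2.46 Å and C4-C2 at 2.27 Å at the transition state.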